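What the forecaster could see was the drawn structures, the bonds that change, the level, the medium and the question asked; it saw no number of the calculation. Every computed energy, length, bond order and charge stayed hidden from it.

The step is drawn as `C[B:2](C)[C@H:9]1[CH:4]=[CH:5][CH:3]=[C:8]1c1cccc(C#N)c1>>C[B:2](C)[C@@H:4]1[CH:9]=[C:8](c2cccc(C#N)c2)[CH:3]=[CH:5]1`. The step drawn here, read from left to right, is a [1,5]-sigmatropic shift of a boryl group around a cyclopentadiene ring.

The ring of the reactant has five carbons. In the reactant, the boron atom B2 carries two methyl groups and is bonded to C9, a ring carbon that also bears one hydrogen. Running round the ring from C9, the atoms are C4, C5, C3 and C8, and C8 closes back onto C9. C8 bears a phenyl ring with a cyano group. In the product, B2 is bonded to C4. B2-C4 forms and B2-C9 breaks. C4-C5 drops to a single bond and C9-C8 rises to a double bond, while C3-C8 drops to a single bond and C5-C3 rises to a double bond. The aryl group stays on C8, and the cyano group is untouched. The aryl-bearing carbon passes from the end of the diene to its interior.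

From the structures one would expect the empty p orbital on boron to be what makes this shift easy. The forecaster reasoned that boron would lean over C4 as its bond to C9 stretched. It reasoned that boron would thereby share its electron deficiency with the ring π system. The forecaster pictured a bridged transition state, with boron roughly symmetric above the edge between C9 and C4 and partly bound to both. The forecaster argued that the migrating group would bring its own acceptor orbital, and that no charges would need to separate. The cyanophenyl group on C8 was thought to be mildly electron withdrawing. The forecaster argued that this group would raise the barrier slightly by reducing the electron density that boron borrowed in the bridged structure. The forecaster concluded with a single figure for the barrier. The forecaster reasoned further that reactant and product were near-mirror images apart from the place of the aryl group on the diene. The transition state should therefore be central. B2-C4 and B2-C9 should have nearly equal lengths at that point, and it guessed one value for both.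

The calculation locates a saddle point with a single imaginary frequency of 250i cm-1. For the energies of this step, barriers are counted from the minimum at the reactant end of the path; unless something else is named they are given in electronic energy, in the gas phase, at ωB97X-D/def2-SVP//B3LYP-D3(BJ)/def2-SVP. The medium comes in next. Going from the gas phase to the SMD (solvation model based on density) continuum model of acetonitrile at B3LYP-D3(BJ)/def2-SVP, in electronic energy, moves the barrier, counted from the reactant at its lowest located minimum, by 0.2 kcal/mol, which counts as about the same. Going from the gas phase to the SMD (solvation model based on density) continuum model of toluene at B3LYP-D3(BJ)/def2-SVP, in electronic energy, moves the barrier, counted from the reactant at its lowest located minimum, by 0.0 kcal/mol, which counts as about the same. Across the functionals, the barrier in electronic energy above the minimum at the reactant end of the path in the gas phase, always with the saddle point and the minima on both sides as optimised at B3LYP-D3(BJ)/def2-SVP, comes to 5.0 kcal/mol at B3LYP-D3(BJ)/def2-SVP, 3.5 kcal/mol at M06-2X/6-311+G(d,p), 3.3 kcal/mol at M06-2X/def2-TZVP, 4.9 kcal/mol at ωB97X-D/def2-TZVP and 4.3 kcal/mol at ωB97X-D/def2-SVP. The blind forecast of 13.0 kcal/mol for the barrier in electronic energy above the minimum at the reactant end of the path at ωB97X-D/def2-SVP//B3LYP-D3(BJ)/def2-SVP in the gas phase was 8.7 kcal/mol too high. The step as drawn carries a reaction energy in electronic energy between the minima at the two ends of the path at ωB97X-D/def2-SVP//B3LYP-D3(BJ)/def2-SVP in the gas phase that comes to 2.3 kcal/mol.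

Attention now turns to the two bonds at boron. The bond that breaks starts with B2-C9 measuring 1.61 Å at the reactant end of the path, and the optimised saddle point has B2-C9 measuring 1.81 Å at the transition state. The forecast of 1.95 Å for B2-C9 was 0.14 Å too long, which counts as a hit. On the other side of the boron atom, the path ends with B2-C4 measuring 1.62 Å at the product end of the path, and the saddle point has B2-C4 measuring 1.76 Å at the transition state. The forecast of 1.95 Å for B2-C4 was 0.19 Å too long. B2-C9 at the transition state, 1.81 Å, is longer than B2-C4, 1.76 Å. Of the stretching of the two forming and breaking bonds in the imaginary mode, B2-C4 makes up 42%.

For the electronic description of the same structures, by bond order is meant the Wiberg bond order in the IAO basis, by charge the IAO charge, at B3LYP-D3(BJ)/def2-SVP. On the boron atom, the charge stands at 0.34 e on B2 at the reactant end of the path, then at 0.28 e on B2 at the transition state. The carbon bound to boron in the reactant shows -0.24 e on C9 at the reactant end of the path, then -0.19 e on C9 at the transition state. The ring carbon that receives boron shows -0.14 e on C4 at the reactant end of the path, then -0.19 e on C4 at the transition state.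

Within the ring, the saddle point has C9-C8 with a bond order of 1.28 and C5-C3 with a bond order of 1.49. The remaining pair of ring bonds comes with C4-C5 with a bond order of 1.25 and C3-C8 with a bond order of 1.35. At boron, the same structure has B2-C4 with a bond order of 0.56 and B2-C9 with a bond order of 0.49. B2-C4 stands at 61% of its change in bond order, and B2-C9 stands at 52% of its change in bond order. On average the two forming and breaking bonds stand at 56% of their change in bond order, and the structure has a synchronicity of 0.92 at the transition state. Concerning the place of the saddle point along the path, the blind forecast that the transition state would be central holds: the saddle point is central.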